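A: The bonds to make and break in `C#C[CH2:5][C@@H:2]1C[C@@H:6]1[CH3:7]>>C#C[CH2:5][CH2:2]C[CH:6]=[CH2:7]` are these: C5-H7 and C2-H5 form, and C7-H7, C6-C2 and C5-H5 break. C7-C6 rises to a double bond.

B: Put that on the skeleton for me.

A: The reactant has a three-membered ring made of C2, C6 and one methylene carbon without a label. C6-C2 is a bond of that ring. C2 carries a chain that runs through C5 to the triple bond, and C6 carries C7 as a methyl group.

B: With C6-C2 broken, the ring is open.

A: Yes, and the drawn product is one open chain. It runs from the triple bond through C5 and C2, then through the unlabelled methylene carbon to C6 and on to C7. The triple bond stands unchanged in both drawings.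

B: Now trace the hydrogens.

A: H5 starts on C5 and ends on C2. H7 starts on C7 and ends on C5. So C5 gives up one hydrogen and takes on another, and it is a methylene carbon in both drawings. At the transition state the reacting atoms form a ring of six atoms: C5, H5, C2, C6, C7 and H7.

B: Then let us walk along the path. What are the conventions for the numbers?

A: Energies are given in electronic energy at B3LYP-D3(BJ)/def2-SVP in the gas phase, unless something else is named, and a barrier is counted from the minimum at the reactant end of the path. Charges are IAO charges and bond orders are Wiberg bond orders in the IAO basis. Keep an eye on C2 and H5: in the calculation, at 1% of the stretch of the path in which the bonds change the electronic energy at B3LYP-D3(BJ)/def2-SVP in the gas phase is 41.3 kcal/mol above the minimum at the reactant end of the path, with C5-H7 at 2.31 Å (bond order 0.01), C2-H5 at 1.82 Å (0.02), C7-H7 at 1.10 Å (0.94), C6-C2 at 1.92 Å (0.83), C5-H5 at 1.12 Å (0.87).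

B: Where does the transition state lie?

A: The transition state comes at 32% of the stretch of the path in which the bonds change.

B: How far have the bond changes come there?

A: Judged by how far the bond changes have come at the transition state, 38% on average (under 40% early, over 60% late), the transition state is early; the per cent of the stretch says where it lies on the way, which is another measure.

B: How high is it?

A: The calculation gives a barrier in electronic energy above the minimum at the reactant end of the path at B3LYP-D3(BJ)/def2-SVP in the gas phase that comes to 80.7 kcal/mol. Beside it stands a barrier in electronic energy above the minimum at the reactant end of the path at ωB97M-V/def2-TZVP//B3LYP-D3(BJ)/def2-SVP in the gas phase that comes to 90.0 kcal/mol.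

B: Take C5 and C2 at that saddle point.

A: Around these two atoms, at 32% of the stretch of the path in which the bonds change the electronic energy at B3LYP-D3(BJ)/def2-SVP in the gas phase is 80.7 kcal/mol above the minimum at the reactant end of the path, with C5-H7 at 2.15 Å (bond order 0.07), C2-H5 at 1.25 Å (0.51), C7-H7 at 1.13 Å (0.87), C6-C2 at 2.08 Å (0.40), C5-H5 at 1.41 Å (0.36). At 32% of that stretch the path is not yet at its end: the energy there lies 85.3 kcal/mol above the minimum at the product end of the path. The step has a reaction energy of -4.6 kcal/mol in electronic energy between the minima at the two ends of the path at B3LYP-D3(BJ)/def2-SVP in the gas phase.

B: Do the bonds change together or one after the other?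

A: Along the path C5-H5 changes before C5-H7, and along the path C6-C2 changes before C7-H7. For the two new bonds, along the path C5-H7 lags behind C2-H5.

B: And the two bonds to H7?

A: Along the path C7-H7 and C5-H7 change together. In the calculation, C7-H7 reaches half of its change at 82% of the stretch of the path in which the bonds change, and C5-H7 reaches half of its change at 84% of that stretch. Over the whole step, the path has a single stage.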